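`CC/[C:7](C)=[S+:4]/[O-:5].FC(F)(F)[C:8]#[CH:3]>>CC[C@:7]1(C)[S:4][O:5][CH:3]=[C:8]1C(F)(F)F`

`C/[C:7](C1OCCO1)=[S+:4]\[O-:5].FC(F)(F)[C:8]#[CH:3]>>C[C@@:7]1(C2OCCO2)[S:4][O:5][CH:3]=[C:8]1C(F)(F)F`

As drawn, from left to right, either reaction is a 1,3-dipolar cycloaddition of a sulfine (a thiocarbonyl oxide) to an alkyne.

What stays the same in both: the alkyne partner is a terminal alkyne, with hydrogen on C3 and the trifluoromethyl group on C8. The sulfine core is also shared. C7 is double-bonded to S4, S4 carries the positive charge and is bonded to O5, and O5 carries the negative charge. A methyl group sits on C7 in both reactions.

Two bonds form, C7-C8 and O5-C3, and no bond breaks as drawn. C7-S4 drops to a single bond, and C8-C3 drops to a double bond.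

The one group that changes is the other substituent on C7. In the ethyl member it is a plain ethyl group. In the 1,3-dioxolan-2-yl member it is a five-membered ring holding two oxygens, attached to C7 through the carbon between those oxygens. This group sits directly on a reacting atom: C7 is one end of the new bond C7-C8.

Each product is a neutral five-membered ring running C7, S4, O5, C3, C8. Its C7 is a stereocentre carrying the methyl group and the varied group, and its C8 still bears the trifluoromethyl group.

For either member a barrier is the height above the separated molecules; which barrier is the lower is said only for gaps over 1.0 kcal/mol; the kind of energy and the level stay the same throughout: electronic energy, at B3LYP-D3(BJ)/def2-SVP; the geometries come from the gas phase for both media.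

In the gas phase the barrier is 7.5 kcal/mol for the ethyl member and 8.7 kcal/mol for the 1,3-dioxolan-2-yl member: the ethyl member has the lower barrier, by 1.2 kcal/mol.

The ethyl member's barrier stands at 11.4 kcal/mol and the 1,3-dioxolan-2-yl member's at 12.2 kcal/mol in a conductor-like polarizable continuum model of acetonitrile; with 0.8 kcal/mol between the two, the barriers are too close to call.

From the gas phase to the conductor-like model of acetonitrile the ethyl member's barrier moves by +3.9 kcal/mol and the 1,3-dioxolan-2-yl member's by +3.5 kcal/mol; the 1,3-dioxolan-2-yl member's barrier less the ethyl member's makes a gap of +1.2 kcal/mol before the change and of +0.8 kcal/mol after, a move of 0.4 kcal/mol.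

With 562 pairs of 457 reactions of this class counted, a single barrier moves by a median of 3.0 kcal/mol, the gap of a pair by a median of 0.4 kcal/mol, signs left aside; eight of ten gaps stay within 1.0 kcal/mol; where the gap is called in the gas phase, in 276 pairs, the order holds in the conductor-like model of acetonitrile in 221, turns in 1 and is too close to call in 54; this pair is among those counted.

For a further pair of this class, the gap in the conductor-like model of acetonitrile is estimated as the gap in the gas phase, plus or minus 1.0 kcal/mol in eight cases of ten; the barriers themselves move at least twice as far: 3.0 kcal/mol in the median against 0.4 kcal/mol; these numbers leave aside how near the continuum model comes to the truth.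

Here the gap moves by 0.4 kcal/mol, which is within the allowance of 1.0 kcal/mol; the order of the two is called in the gas phase and too close to call in the conductor-like model of acetonitrile.

How often such an estimate holds was counted on some computed cases of the class; for further cases it may hold less often.

A basis as small as def2-SVP describes oxidised sulfur poorly. Outside that comparison, on the same geometries, the more reliable ωB97M-V/def2-TZVP gives gas-phase barriers of 18.6 kcal/mol for the ethyl member and 19.8 kcal/mol for the 1,3-dioxolan-2-yl member.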